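`[CH:1]#[N+:2][NH-:5].C1CC1[C:6]#[CH:3]`

Two bonds have to be made in this step, C1-C6 and N5-C3, and none has to be broken outright. The remaining bonds on the list are already present in the reactants. C1-N2 is drawn as a triple bond in `[CH:1]#[N+:2][NH-:5]`, and C6-C3 is drawn as a triple bond in `C1CC1[C:6]#[CH:3]`; in `C1CC1[c:6]1[cH:1][n:2][nH:5][cH:3]1` both are bonds of a ring. N2-N5 joins the same two atoms on both sides of the arrow and also becomes part of that ring.

The drawings give the rest of the connectivity. In the first reactant, C1 carries a hydrogen, N2 carries the formal positive charge, and N5 carries a hydrogen and the formal negative charge. In the second reactant, C3 is the terminal carbon with its hydrogen, and C6 bears the cyclopropyl group. The product has a ring of five atoms, in the sequence C6, C1, N2, N5, C3. The cyclopropyl group stays on C6, between C1 and C3, and the drawing of the product shows no formal charges.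

As drawn, from left to right, this step is a 1,3-dipolar cycloaddition of a nitrile imine to an alkyne.

The drawings leave several matters open. How high is the barrier? Where on the path does the transition state lie? Do C1-C6 and N5-C3 change together, or one after the other? And what energy separates the two ends of the path?

Two conventions are needed for the answers. For the bonds, bond orders are Wiberg bond orders in the IAO basis. For the energies, energies are given in electronic energy at B3LYP-D3(BJ)/def2-SVP in the gas phase, unless something else is named, and a barrier is counted from the complex of the two partners.

Height comes next. The calculation arrives at a barrier in electronic energy above the complex of the two partners at B3LYP-D3(BJ)/def2-SVP in the gas phase that comes to 12.2 kcal/mol. Beside it stands a barrier in electronic energy above the complex of the two partners at ωB97M-V/def2-TZVP//B3LYP-D3(BJ)/def2-SVP in the gas phase that comes to 13.6 kcal/mol.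

At the computed transition state, the reacting atoms form a ring of five atoms. As for its place, the transition state comes at 21% of the stretch of the path in which the bonds change, and judged by how far the bond changes have come, the transition state is early.

Two distances carry the account from here: the gap between C1 and C6 and the gap between N5 and C3. A point close to the saddle shows where these atoms stand. In the calculation, 24% into the stretch of the path in which the bonds change, the electronic energy at B3LYP-D3(BJ)/def2-SVP in the gas phase stands at 12.0 kcal/mol above the complex of the two partners; C1-C6 is 2.25 Å long (bond order 0.29), N5-C3 is 2.39 Å long (0.25).

Which of the two new bonds has come further at the saddle point, if either? At the transition state, C1-C6 and N5-C3 are about equally far along. Across the whole stretch, C1-C6 is half changed at 46% of the stretch of the path in which the bonds change, and N5-C3 is half changed at 52% of that stretch. The profile can be described in a few words as well: the path has a single stage.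

Attention then turns to the same two atom pairs in the final part of the stretch, where the energy and both bond orders are worth reading side by side. Here, 96% into the stretch of the path in which the bonds change, the electronic energy at B3LYP-D3(BJ)/def2-SVP in the gas phase stands at 86.7 kcal/mol below the complex of the two partners; C1-C6 is 1.46 Å long (bond order 1.22), N5-C3 is 1.49 Å long (1.16).

The point at 96% of that stretch is not the path's end: its energy stands 16.8 kcal/mol above the minimum at the product end of the path. For the whole step, the calculation gives a reaction energy of -103.5 kcal/mol in electronic energy between the minima at the two ends of the path at B3LYP-D3(BJ)/def2-SVP in the gas phase.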